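On seeing `Br/[CH:5]=[CH:3]\[CH2:9][O:8][CH:7]=[CH2:4]` beside `Br[C@H:5]([CH2:4][CH:7]=[O:8])[CH:3]=[CH2:9]`, the forecaster thought of a shift in which six atoms exchange their bonds in one ring. The drawn structures fix the bookkeeping. O8 is bonded to C9 in the reactant and is a carbonyl oxygen in the product, so O8-C9 breaks. C4 is a methylene end of the vinyl group in the reactant and is joined to the bromine-bearing C5 in the product, so C4-C5 forms. The reacting atoms C4, C7, O8, C9, C3 and C5 form a ring of six atoms at the transition state, and its shape is a boat.

For the barrier, the forecaster reasoned that a rearrangement of this kind would need heating. It thought that a boat should cost more than a chair. The bromine on C5 was expected to slow the closing of the new bond slightly, since it stands on the very carbon that is attacked. The forecaster argued that the cis bromine would be awkwardly placed in a chair as well, so that the gap between the two shapes should be reduced. From these considerations it guessed its barrier.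

For the geometry, the forecaster pictured a roughly balanced saddle point. The carbon-oxygen bond was expected to be stretched past its normal length but still present, and the new carbon-carbon contact was expected to be still long. It thought that a boat should draw the forming bond in somewhat tighter than a chair would. With both distances guessed in this way, the transition state should lie about midway along the path, and the guess was central.

Now the optimised saddle point. It has a single imaginary frequency of 421i cm-1, and the geometry shows a C4-C5 distance of 2.46 Å at the transition state. The forecast of 2.25 Å for C4-C5 was 0.21 Å too short. The other reacting bond begins with an O8-C9 distance of 1.42 Å at the reactant end of the path, and the saddle point has an O8-C9 distance of 2.02 Å at the transition state. For this bond, the forecast of 1.95 Å for O8-C9 was 0.07 Å too short, which counts as a hit.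

How far the electrons have moved is a separate question, and a convention is needed for it: bond orders are Wiberg bond orders in the IAO basis and charges are IAO charges, at B3LYP-D3(BJ)/def2-SVP. On that scale C4-C5 has covered 29% of the way to its product bond order at the transition state, while O8-C9 has covered 63% of the way to its product bond order. On average the two forming and breaking bonds stand at 46% of their change in bond order. As to the position on the path, the blind forecast that the transition state would be central holds: this is a central transition state.

The energies remain, and again a convention comes first: what follows is free energy (low modes after Grimme, 1 atm) at ωB97M-V/def2-TZVP on geometries from B3LYP-D3(BJ)/def2-SVP in the gas phase wherever nothing else is named, with each barrier counted from the reactant at its lowest located minimum. The product side is reached with a reaction energy in free energy (low modes after Grimme, 1 atm) between the separate, relaxed molecules of the two sides at ωB97M-V/def2-TZVP//B3LYP-D3(BJ)/def2-SVP in the gas phase that comes to -19.0 kcal/mol. The calculation on the boat saddle point yields a barrier of 40.8 kcal/mol in free energy (low modes after Grimme, 1 atm) above the reactant at its lowest located minimum at ωB97M-V/def2-TZVP//B3LYP-D3(BJ)/def2-SVP in the gas phase. The blind forecast of 35.0 kcal/mol for the barrier in free energy (low modes after Grimme, 1 atm) above the reactant at its lowest located minimum at ωB97M-V/def2-TZVP//B3LYP-D3(BJ)/def2-SVP in the gas phase was 5.8 kcal/mol too low.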